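The reaction as drawn is `N[CH2:2][CH2:8][OH:7].CC(C)[C:4](=[O:3])[NH2:1]>>[O:7]=[CH2:8].CC(C)[C:4]([OH:3])([NH2:1])[CH2:2]N`. On the left, C2 carries an amino group and is bonded to C8, and C8 carries the hydroxyl oxygen O7 with its hydrogen H7. In the second molecule the carbonyl carbon C4 bears O3, the amino nitrogen N1 and an isopropyl group. On the right, C8 and O7 appear as formaldehyde, while C4 carries four groups: the hydroxyl group made of O3 and the former H7, the amino nitrogen N1, the isopropyl group, and the aminomethyl group attached through C2. Two bonds form, C4-C2 and O3-H7, and two break, C8-C2 and O7-H7. C8-O7 rises to a double bond, and C4-O3 drops to a single bond. H7 thus exchanges one oxygen for another, and C2 exchanges one carbon for another. The isopropyl group and the amino group on C2 stand outside the list of bonds that change. At the transition state six of the seven named atoms form a ring, and a bond that changes only in its computed order, C4-N1, lies outside it.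

From these structures the forecaster reasoned that a carbon-carbon bond would have to break with only weak help from the amino group on C2. It reasoned that the amide carbonyl at C4 would be a poor electrophile, with the nitrogen lone pair saturating that carbon. The forecaster judged that these costs would set the height of the barrier. The forecaster concluded that making the four-group carbon while releasing formaldehyde would be uphill, and that the transition state should lie toward the product side. On the sequence, the forecaster argued that the light proton should move more easily than the heavy carbon fragment. H7 was expected to slide toward O3 early, and alkoxide character on O7 would then push the cleavage of C8-C2 and the transfer of C2 to C4. The forecaster concluded that O7-H7 would change before C4-C2. The forecaster inferred that the path would divide into a proton-transfer stage and a carbon-migration stage.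

Barriers are counted from the complex of the two partners; unless something else is named they are given in electronic energy, in the gas phase, at B3LYP-D3(BJ)/def2-SVP. Charges are IAO charges and bond orders are Wiberg bond orders in the IAO basis.

Four bonds are worth following along the path: those joining H7 to its two oxygens and those joining C2 to its two carbons. Where the stretch opens, at 1% of the stretch of the path in which the bonds change the electronic energy at B3LYP-D3(BJ)/def2-SVP in the gas phase is 23.4 kcal/mol above the complex of the two partners, with C4-C2 at 2.69 Å (bond order 0.01), O3-H7 at 1.57 Å (0.15), C8-C2 at 1.65 Å (0.95), O7-H7 at 0.99 Å (0.73).

The next thing to locate is the summit of the path. The transition state lies at 60% of the stretch of the path in which the bonds change. Its height comes to an 85.8 kcal/mol barrier in electronic energy above the complex of the two partners at B3LYP-D3(BJ)/def2-SVP in the gas phase, beside a 90.8 kcal/mol barrier in electronic energy above the complex of the two partners at ωB97M-V/def2-TZVP//B3LYP-D3(BJ)/def2-SVP in the gas phase. The blind forecast of 55.0 kcal/mol for the barrier in electronic energy above the complex of the two partners at B3LYP-D3(BJ)/def2-SVP in the gas phase came out 30.8 kcal/mol too low.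

How far has each of the four bonds come at the summit? At 60% of the stretch of the path in which the bonds change the electronic energy at B3LYP-D3(BJ)/def2-SVP in the gas phase is 85.8 kcal/mol above the complex of the two partners, with C4-C2 at 2.30 Å (bond order 0.38), O3-H7 at 1.01 Å (0.69), C8-C2 at 2.28 Å (0.33), O7-H7 at 1.54 Å (0.17). As to where the summit lies between the two ends, the blind forecast that the transition state would be late holds: judged by how far the bond changes have come, the transition state is late.

Do the bonds change together or one after the other? The proton's two bonds are the place to begin. For these, along the path O7-H7 and O3-H7 change together. O7-H7 reaches half of its change at 40% of the stretch of the path in which the bonds change, and O3-H7 reaches half of its change at 40% of that stretch. The two bonds at C2 come next. C8-C2 reaches half of its change at 50% of that stretch, and C4-C2 reaches half of its change at 66% of that stretch. Set against the new carbon-carbon bond, along the path C4-C2 lags behind O3-H7. The blind forecast that O7-H7 would change before C4-C2 along the path holds: along the path C4-C2 lags behind O7-H7. On the number of stages, the forecast that the path would run in two stages does not hold: the path has a single stage.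

Beyond the summit the same four bonds remain the ones to read, with the eye now on the two around C2. There, at 77% of the stretch of the path in which the bonds change the electronic energy at B3LYP-D3(BJ)/def2-SVP in the gas phase is 81.3 kcal/mol above the complex of the two partners, with C4-C2 at 2.12 Å (bond order 0.61), O3-H7 at 0.98 Å (0.76), C8-C2 at 2.43 Å (0.14), O7-H7 at 1.66 Å (0.10).

At 77% of that stretch the path is not yet at its end: the energy there lies 45.6 kcal/mol above the minimum at the product end of the path. For the step as a whole the calculation finds a reaction energy in electronic energy between the minima at the two ends of the path at B3LYP-D3(BJ)/def2-SVP in the gas phase that comes to 35.7 kcal/mol.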